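Question: how does `O=c1cc[nH]cn1` close to the cage `C1=N[C@@]23O[C@@H]2[C@H]3N1`, in what sequence do the two new bonds appear, and how high is the climb?

Start with the labelled reaction, `c1n[c:9](=[O:6])[cH:7][cH:5][nH]1>>C1=N[C@@:9]23[O:6][C@@H:7]2[C@H:5]3N1`. The reactant is a six-membered ring that holds two nitrogen atoms. C9 is the carbonyl carbon: it carries O6 outside the ring, and inside the ring it is joined to a nitrogen on one side and to C7 on the other. C7 bears one hydrogen and is joined to C5. C5 also bears one hydrogen, and its other ring neighbour is the nitrogen that carries a hydrogen. In the product two bonds are new. O6-C7 forms, which closes a three-membered ring of O6, C9 and C7. C9-C5 forms, which closes a three-membered ring of C9, C7 and C5. The two small rings share the edge between C9 and C7. O6-C9, drawn double in the reactant, drops to a single bond. The reacting atoms O6, C9, C7 and C5 form a ring of four atoms at the transition state.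

From the structures alone, the forecaster expected a very high barrier. It reasoned that the conjugated ring would be given up, that the carbonyl double bond would become single, and that two small fused rings would have to be paid for at the transition state. The forecaster judged that the product should be high in energy, so the transition state should be late. On the sequence, the forecaster argued that the closure between C9 and C5 would be the larger motion and would pull C7 along, so that this bond would be made first and the oxygen would be delivered onto C7 afterwards. The forecaster therefore pictured one transition state with two distinct stages of bond making.

Now the path itself, with two conventions. On the energies, what follows is electronic energy at B3LYP-D3(BJ)/def2-SVP in the gas phase wherever nothing else is named, with each barrier counted from the minimum at the reactant end of the path. On the bonds, bond orders are Wiberg bond orders in the IAO basis.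

Where do the two pairs of atoms stand at the start of the stretch? The calculation gives that at 1% of the stretch of the path in which the bonds change the electronic energy at B3LYP-D3(BJ)/def2-SVP in the gas phase is 38.8 kcal/mol above the minimum at the reactant end of the path, with O6-C7 at 2.12 Å (bond order 0.14), C9-C5 at 2.24 Å (0.04).

The next thing to look at is the region of the top, where both contacts can be read side by side. There, at 76% of that stretch the energy is 101.5 kcal/mol, with O6-C7 at 1.61 Å (bond order 0.77), C9-C5 at 1.79 Å (0.56). As for the place of the saddle point, the transition state lies at 74% of the stretch of the path in which the bonds change. On that position: the blind forecast that the transition state would be late holds: judged by how far the bond changes have come, the transition state is late.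

Which of the two new bonds runs ahead? By the calculation, O6-C7 is half changed at 45% of the stretch of the path in which the bonds change, while C9-C5 is half changed at 69% of that stretch. On the sequence: the blind forecast that C9-C5 would change before O6-C7 along the path does not hold: along the path C9-C5 lags behind O6-C7. On the form of the path: the forecast that the path would run in two stages does not hold: the path has a single stage.

How high is the climb? The calculation gives a 101.6 kcal/mol barrier in electronic energy above the minimum at the reactant end of the path at B3LYP-D3(BJ)/def2-SVP in the gas phase. With the second functional on the same geometry it gives a 97.6 kcal/mol barrier in electronic energy above the minimum at the reactant end of the path at ωB97M-V/def2-TZVP//B3LYP-D3(BJ)/def2-SVP in the gas phase. On the height: the blind forecast of 90.0 kcal/mol for the barrier in electronic energy above the minimum at the reactant end of the path at B3LYP-D3(BJ)/def2-SVP in the gas phase came out 11.6 kcal/mol too low.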